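`C/[CH:9]=[CH:5]/[O:7][B:8](C)C.C[CH:6]=[O:3]`

Groups, straight off the drawing: one methyl group sits on C9, one on C6, and two on B8, in `C/[CH:9]=[CH:5]/[O:7][B:8](C)C.C[CH:6]=[O:3]>>C[C@@H:9]([CH:5]=[O:7])[C@@H:6](C)[O:3][B:8](C)C`. As drawn, from left to right, this step is an aldol addition of a boron enolate to an aldehyde over a ring of six in which boron passes from the enolate's oxygen to the aldehyde's.

Left side, two molecules. The enolate `C/[CH:9]=[CH:5]/[O:7][B:8](C)C` has O7 on C5 and the boron B8 on O7, and the drawing puts the methyl group of C9 and O7 on opposite sides of the C9-C5 double bond. The aldehyde `C[CH:6]=[O:3]` has its carbonyl between C6 and O3, with one hydrogen on C6. Right side, one molecule: `C[C@@H:9]([CH:5]=[O:7])[C@@H:6](C)[O:3][B:8](C)C` is an aldehyde at C5, with a boron-bearing oxygen, O3, on C6. New on the product side are C9-C6, the carbon-carbon bond that joins the two partners, and B8-O3. Gone is O7-B8. Three drawn bond types change along with these: C5-O7 rises to a double bond, while C9-C5 drops to a single bond and O3-C6 drops to a single bond. C9 and C6 are stereocentres in the product, and the drawing fixes the configuration at each.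

The geometries, the harmonic frequencies and the energies all come from one level, B3LYP-D3(BJ)/def2-SVP in the gas phase; throughout this class two molecules become one; for both reaction energies the reactant side's energy is taken off the product side's: a difference between the separate, relaxed molecules of the two sides; ideal gases, 1 atm for each species, 298.15 K: so the free energies are defined; the entropy term is the step's change of entropy times minus the temperature, and entropy that is lost gives that term a plus sign. In electronic energy the reaction energy is -25.7 kcal/mol, in free energy -9.2 kcal/mol: this step's correction comes to +16.5 kcal/mol. By itself the entropy term is +13.5 kcal/mol: of two molecules' translation and rotation only one molecule's is left in the product; what is left of the correction, +3.0 kcal/mol, is zero-point energy and thermal enthalpy. Taking every class together, over 30,148 computed steps in which two molecules become one, none larger than 28 non-hydrogen atoms, the correction has a median of +18.1 kcal/mol, and four in five lie between +16.0 kcal/mol and +19.8 kcal/mol; for a similar step of a class not counted here the rule by the count of molecules says: add 18.1 kcal/mol to its electronic reaction energy; margin 2.1 kcal/mol. That margin comes from the classes counted, most of them cycloadditions, and does not hold for every class: many steps that join two molecules add only about 15 kcal/mol. For the 70 steps counted in this class alone the correction has a median of +16.3 kcal/mol and spans +15.0 kcal/mol to +16.9 kcal/mol in four cases of five; this step lies inside that range. For a further step of the class: add 16.3 kcal/mol to its electronic reaction energy to obtain the one in free energy; margin 1.3 kcal/mol (how far that range reaches from its median: at least four in five of the counted steps stay within that margin); such a margin covers the correction alone and says nothing of how accurate either reaction energy is. The rule by the count of molecules, worked on this step, gives -7.6 kcal/mol where the calculation has -9.2 kcal/mol: 1.6 kcal/mol apart, inside that rule's margin of 2.1 kcal/mol. The class's rule yields -25.7 kcal/mol plus 16.3 kcal/mol, that is -9.4 kcal/mol, and leaves 0.2 kcal/mol to the computed -9.2 kcal/mol: inside the class's margin of 1.3 kcal/mol; on this step the class's rule is the closer of the two.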